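The benzyl member: `c1ccc(C[C@H:3]2[CH:8]=[CH:1][CH2:7]2)cc1>>c1ccc(C/[CH:3]=[CH:8]/[CH:1]=[CH2:7])cc1`. The 4-cyanophenyl member: `N#Cc1ccc([C@@H:3]2[CH:8]=[CH:1][CH2:7]2)cc1>>N#Cc1ccc(/[CH:3]=[CH:8]/[CH:1]=[CH2:7])cc1`. As drawn, from left to right, either reaction is an electrocyclic ring opening of a cyclobutene.

One change separates the two structures: the group on C3 is benzyl in the benzyl member and 4-cyanophenyl in the 4-cyanophenyl member. Everything else in the drawn ring is the same. Each reactant has a four-membered carbon ring running C3, C8, C1, C7, with a double bond between C8 and C1. C7 is a ring methylene, and C3 carries one hydrogen and the group. In both reactions a single bond breaks, the ring bond C3-C7, and no new connection between atoms appears. C3-C8 rises to a double bond, C1-C7 rises to a double bond, and C8-C1 drops to a single bond. The group stands directly on C3, one end of the bond that breaks. In the benzyl member a methylene carbon links C3 to a phenyl ring. In the 4-cyanophenyl member the ring is bonded straight to C3, and the cyano group sits para to that bond, away from the reacting atoms. The products are open-chain dienes, C3, C8, C1, C7, with C7 as a terminal methylene and the C3-C8 double bond drawn trans: one bears benzyl on C3, the other 4-cyanophenyl.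

Both members' barriers are counted from the reactant at its lowest located minimum; at 1.0 kcal/mol or less a gap counts as too close to call; the numbers compared are electronic energies at B3LYP-D3(BJ)/def2-SVP; both media use one set of geometries, optimised in the gas phase.

In the gas phase one finds a barrier of 33.4 kcal/mol for the benzyl member and of 27.6 kcal/mol for the 4-cyanophenyl member; between the two lies a gap of 5.8 kcal/mol, the 4-cyanophenyl member being the lower.

In a conductor-like polarizable continuum model of toluene, the benzyl member has a barrier of 33.2 kcal/mol and the 4-cyanophenyl member one of 27.6 kcal/mol; the 4-cyanophenyl member's is the lower by 5.6 kcal/mol.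

The change from the gas phase to the conductor-like model of toluene moves the benzyl member's barrier by -0.2 kcal/mol and the 4-cyanophenyl member's by 0.0 kcal/mol: the gap (the 4-cyanophenyl member's barrier less the benzyl member's) goes from -5.8 kcal/mol to -5.6 kcal/mol and so moves by 0.2 kcal/mol.

With 177 pairs of 120 reactions of this class counted, a single barrier moves by a median of 0.1 kcal/mol, the gap of a pair by a median of 0.1 kcal/mol, signs left aside; eight of ten gaps stay within 0.2 kcal/mol; counted over the 110 pairs whose gap is called in the gas phase: the same order in the conductor-like model of toluene in 108, the other order in none, too close to call in 2; this pair is one of those counted.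

When a further pair of the class is taken up, the estimate of the gap in the conductor-like model of toluene is the gap in the gas phase, to within 0.2 kcal/mol in eight cases of ten; the barriers themselves move no further in this class: 0.1 kcal/mol in the median against 0.1 kcal/mol; these numbers are on the change of medium alone, not on how true the continuum model is.

The gap of this pair moves by 0.2 kcal/mol, which lies within the 0.2 kcal/mol that covers eight cases of ten; and the order stands: the lower barrier is the 4-cyanophenyl member's in the gas phase and in the conductor-like model of toluene.

How often such an estimate holds was counted on some computed cases of the class; for further cases it may hold less often.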